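In `O=[c:3]1[o:9][c:6](-c2ccccc2F)[n:1][s:4]1>>O=[C:3]=[O:9].Fc1ccccc1[C:6]#[N+:1][S-:4]`, C6-O9 breaks and S4-C3 breaks, and no bond has to be made between atoms that were apart, which opens the ring into two fragments. The starting material is an uncharged five-membered ring, and going round it the atoms run C3, O9, C6, N1, S4, with S4 joined back to C3. C3 is a carbonyl carbon: it carries an oxygen outside the ring and sits between O9 and S4. C6 sits between O9 and N1 and carries a phenyl ring, with a fluorine on the ring carbon next to the point of attachment. N1 and S4 carry no groups of their own. One fragment is carbon dioxide: C3-O9 rises to a double bond, and C3 now bears two doubly bonded oxygens and nothing else. In the other fragment, C6-N1 is drawn as a triple bond, N1 bears a formal plus charge, and S4, now bonded to N1 alone, bears a formal minus charge.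

Of this reaction's class 30 reactions are computed by us and summarised on a card (the numbers of one class's reactions, counted together); each is, as drawn, a loss of carbon dioxide from a 1,3,4-oxathiazol-2-one to a nitrile sulfide; all of them start from a 1,3,4-oxathiazol-2-one with an aryl, hetaryl, alkyl or substituted alkyl group at position 5. Electronic energies throughout, at ωB97M-V/def2-TZVP//B3LYP-D3(BJ)/def2-SVP in the gas phase; barriers are measured from the minimum at the reactant end of the path. With 42.1 kcal/mol as their median, eight of ten of the card's barriers fall between 38.6 kcal/mol and 43.3 kcal/mol. Tried on its own members, each left out in turn, the median of the others misses the calculated barrier by 1.7 kcal/mol on the mean; 70% of these estimates lie within two kcal/mol. Without this reaction in the count the card's median, its estimate, is 42.1 kcal/mol. This reaction's own calculation finds a barrier of 39.8 kcal/mol. Of the card's barriers eight in ten fill a range, and this one lies inside it. The estimate stands 2.3 kcal/mol too high, which is larger than the 1.7 kcal/mol that the card errs by on the mean. At the saddle point, in eight of ten of the card's reactions C6-O9 measures between 2.01 Å and 2.05 Å; the card's estimate is 2.04 Å, the calculated length 2.04 Å; in eight of ten of the card's reactions S4-C3 measures between 2.18 Å and 2.25 Å; the card's estimate is 2.21 Å, the calculated length 2.18 Å.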